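`C[S@:7](=O)c1cccc(OC(F)(F)F)c1.FC(F)(F)[C:8](=[O:5])[O:6][OH:2]`

The sulfur S7 in `C[S@:7](=O)c1cccc(OC(F)(F)F)c1` carries a methyl group, an oxygen and a benzene ring, and that ring bears a trifluoromethoxy group in the meta position. In `FC(F)(F)[C:8](=[O:5])[O:6][OH:2]` the outer oxygen O2 carries H2 and is joined to O6. O6 is joined to the carbon C8, which holds the double bond to O5 and a trifluoromethyl group.

What has to change? The reaction as drawn is `C[S@:7](=O)c1cccc(OC(F)(F)F)c1.FC(F)(F)[C:8](=[O:5])[O:6][OH:2]>>C[S:7](=O)(c1cccc(OC(F)(F)F)c1)=[O:2].FC(F)(F)[C:8]([OH:5])=[O:6]`. Two bonds form, S7-O2 and H2-O5, and two break, O2-O6 and O2-H2. Within the acid part, C8-O5 drops to a single bond and O6-C8 rises to a double bond. As drawn, from left to right, this step is an oxidation of a sulfoxide to a sulfone by a peracid. The barrier is computed for the neutral sulfoxide and the neutral peracid in the gas phase, so it gives no rate, and this step alone does not show how a sulfoxide compares with its sulfide.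

How high is the barrier of this step, and which number does that word mean? An energy needs its convention. Unless the sentence names something else, read every energy as electronic energy at ωB97M-V/def2-TZVP on geometries from B3LYP-D3(BJ)/def2-SVP in the gas phase and every barrier as measured from the complex of the two partners. The calculation gives this saddle point a barrier of 17.3 kcal/mol in electronic energy above the complex of the two partners at ωB97M-V/def2-TZVP//B3LYP-D3(BJ)/def2-SVP in the gas phase.

What becomes of that figure once the vibrations enter at zero point? The step now has a barrier of 16.7 kcal/mol in electronic energy with zero-point energy above the complex of the two partners at ωB97M-V/def2-TZVP//B3LYP-D3(BJ)/def2-SVP in the gas phase.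

And with heat content as the measure? The enthalpy of activation is the difference in enthalpy between the saddle point and the starting complex, with the vibrational and thermal energy of each counted in. The same saddle point comes with a barrier of 16.2 kcal/mol in enthalpy above the complex of the two partners at ωB97M-V/def2-TZVP//B3LYP-D3(BJ)/def2-SVP in the gas phase.

Where does free energy place the step? Here it meets a barrier of 17.3 kcal/mol in free energy (harmonic, 1 atm) above the complex of the two partners at ωB97M-V/def2-TZVP//B3LYP-D3(BJ)/def2-SVP in the gas phase.

What happens when the low modes get their own treatment? The step then meets a barrier of 17.1 kcal/mol in free energy (low modes after Grimme, 1 atm) above the complex of the two partners at ωB97M-V/def2-TZVP//B3LYP-D3(BJ)/def2-SVP in the gas phase.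

One choice remains, the standard state. The other standard state brings a barrier of 17.3 kcal/mol in free energy (harmonic, 1 M) above the complex of the two partners at ωB97M-V/def2-TZVP//B3LYP-D3(BJ)/def2-SVP in the gas phase. With the low modes treated in their own way, it brings a barrier of 17.1 kcal/mol in free energy (low modes after Grimme, 1 M) above the complex of the two partners at ωB97M-V/def2-TZVP//B3LYP-D3(BJ)/def2-SVP in the gas phase.

Where does the step lead? The path ends with a -81.5 kcal/mol reaction energy in electronic energy between the minima at the two ends of the path at ωB97M-V/def2-TZVP//B3LYP-D3(BJ)/def2-SVP in the gas phase. The same two minima show a -67.1 kcal/mol reaction energy in electronic energy between the minima at the two ends of the path at B3LYP-D3(BJ)/def2-SVP in the gas phase.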